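`CC(=O)/[CH:8]=[CH:3]/[C:7](C)(C)[S:1][C:9]#[N:2]`

Two methyl groups sit on C7, which also carries S1. S1 links C7 to C9, and C9 is triply bonded to N2. On the other side of C7 stands C3, joined by a double bond to C8, and C8 carries the acetyl group. The reaction as drawn is `CC(=O)/[CH:8]=[CH:3]/[C:7](C)(C)[S:1][C:9]#[N:2]>>CC(=O)[C@H:8]([CH:3]=[C:7](C)C)[N:2]=[C:9]=[S:1]`. As drawn, from left to right, this step is a [3,3]-sigmatropic rearrangement of an allylic cyanate or thiocyanate to an isocyanate or isothiocyanate.

What must change? N2-C8 forms and S1-C7 breaks. C3-C8 drops to a single bond, C9-N2 drops to a double bond, C7-C3 rises to a double bond, and C9-S1 rises to a double bond. The methyl groups stay on C7 and the acetyl group stays on C8. At the transition state the reacting atoms form a ring of six atoms.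

What might one foresee from these structures? From the structures one would expect S1-C7 to be weak at this tertiary allylic carbon. The forecaster reasoned that the methyl groups on C7 would help the cleavage by stabilizing allylic cation character. The forecaster thought that the acetyl group would make C8 a poor partner for N2. The forecaster concluded that S1-C7 would be largely broken before N2-C8 had progressed far. The forecaster judged that the transition state should be central, with heavy stretching at S1-C7 and limited progress at N2-C8. The forecaster argued that this step should be fairly facile at a tertiary allylic position with a conjugating acetyl group. The forecaster assumed that the whole change would run in one stage through a single transition state.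

Now the path itself, from the reactant end onward. Unless something else is named, barriers are counted from the minimum at the reactant end of the path and given in electronic energy, in the gas phase, at B3LYP-D3(BJ)/def2-SVP. The bond orders are of Wiberg's kind, in the IAO basis and the charges are IAO charges.

How do N2-C8 and S1-C7 stand on the climb? 26% of the way along the stretch of the path in which the bonds change, the electronic energy at B3LYP-D3(BJ)/def2-SVP in the gas phase lies 10.6 kcal/mol above the minimum at the reactant end of the path; N2-C8 measures 2.61 Å (bond order 0.07), S1-C7 measures 2.44 Å (0.49).

Where does the transition state lie? The transition state is reached at 57% of the stretch of the path in which the bonds change. The blind forecast that the transition state would be central holds: early or late is judged here by the bond orders: on average the two forming and breaking bonds have come 54% of their way at the transition state (early under 40%, late over 60%), which makes it central; the place on the way, in per cent of the stretch, is a second measure. As for the shape of the path, the blind forecast that the path would run in one stage holds: the path runs in one stage.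

How high is the climb? The calculation arrives at a barrier that comes to 24.8 kcal/mol above the minimum at the reactant end of the path, in electronic energy at ωB97M-V/def2-TZVP//B3LYP-D3(BJ)/def2-SVP in the gas phase. The path's own profile has a barrier that comes to 14.7 kcal/mol above the minimum at the reactant end of the path, in electronic energy at B3LYP-D3(BJ)/def2-SVP in the gas phase. The blind forecast of 22.0 kcal/mol for the barrier in electronic energy above the minimum at the reactant end of the path at B3LYP-D3(BJ)/def2-SVP in the gas phase proved 7.3 kcal/mol too high.

Do S1-C7 and N2-C8 change together or one after the other? The blind forecast that S1-C7 would change before N2-C8 along the path holds: along the path N2-C8 lags behind S1-C7. S1-C7 is half changed at 31% of the stretch of the path in which the bonds change, while N2-C8 is half changed at 69% of that stretch. At the transition state, N2-C8 is less advanced than S1-C7.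

What do N2-C8 and S1-C7 look like on the way down? 75% of the way along the stretch of the path in which the bonds change, the electronic energy at B3LYP-D3(BJ)/def2-SVP in the gas phase lies 11.1 kcal/mol above the minimum at the reactant end of the path; N2-C8 measures 1.81 Å (bond order 0.60), S1-C7 measures 3.02 Å (0.06).

The point at 75% of that stretch is not the path's end: its energy stands 19.3 kcal/mol above the minimum at the product end of the path. The step has a -8.2 kcal/mol reaction energy between the minima at the two ends of the path, in electronic energy at B3LYP-D3(BJ)/def2-SVP in the gas phase. With the geometries unchanged, a better level, ωB97M-V/def2-TZVP, gives this step a reaction energy of -1.1 kcal/mol.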